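The reactant `COc1cc[c:1]([N:4]=[N+:5]=[N-:8])[n:2]n1` is a six-membered ring with two adjacent nitrogens, and it bears a methoxy group and an azide group. The azide stands on C1, joined through N4, and its terminal nitrogen is N8. N2 is the ring nitrogen next to C1, while the methoxy group sits on the carbon bonded to the other ring nitrogen. As drawn, the reaction is `COc1cc[c:1]([N:4]=[N+:5]=[N-:8])[n:2]n1>>COc1cc[c:1]2[n:4][n:5][n:8][n:2]2n1`. The new bond is N2-N8. The product `COc1ccc2nnnn2n1` carries a five-membered ring fused to the six-membered one.

As drawn, from left to right, this step is an azide-tetrazole ring closure.

The forecaster reasoned that the barrier would be set mainly by the cost of bending the azide and by the stabilization the azide gave up. The forecaster reasoned that the closing ends would start near each other. The forecaster judged that the new ring would bring a gain against that lost stabilization. The closed form should lie below the azide, with the methoxy group expected to favour it slightly.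

Now the numbers. What follows is electronic energy at ωB97M-V/def2-TZVP on geometries from B3LYP-D3(BJ)/def2-SVP in the gas phase wherever nothing else is named, with each barrier counted from the reactant at its lowest located minimum. The saddle point carries a barrier of 18.8 kcal/mol in electronic energy above the reactant at its lowest located minimum at ωB97M-V/def2-TZVP//B3LYP-D3(BJ)/def2-SVP in the gas phase. The blind forecast of 15.0 kcal/mol for the barrier in electronic energy above the reactant at its lowest located minimum at ωB97M-V/def2-TZVP//B3LYP-D3(BJ)/def2-SVP in the gas phase came out 3.8 kcal/mol too low.

Zero-point energy is the vibrational energy that a molecule retains even in its lowest state. With it included, the saddle point carries a barrier of 18.4 kcal/mol in electronic energy with zero-point energy above the reactant at its lowest located minimum at ωB97M-V/def2-TZVP//B3LYP-D3(BJ)/def2-SVP in the gas phase. Enthalpy comes next, with a barrier of 17.8 kcal/mol in enthalpy above the reactant at its lowest located minimum at ωB97M-V/def2-TZVP//B3LYP-D3(BJ)/def2-SVP in the gas phase. The harmonic treatment of free energy brings a barrier of 19.3 kcal/mol in free energy (harmonic, 1 atm) above the reactant at its lowest located minimum at ωB97M-V/def2-TZVP//B3LYP-D3(BJ)/def2-SVP in the gas phase. Grimme's handling of the low modes brings a barrier of 19.1 kcal/mol in free energy (low modes after Grimme, 1 atm) above the reactant at its lowest located minimum at ωB97M-V/def2-TZVP//B3LYP-D3(BJ)/def2-SVP in the gas phase. The other standard state brings a barrier of 19.3 kcal/mol in free energy (harmonic, 1 M) above the reactant at its lowest located minimum at ωB97M-V/def2-TZVP//B3LYP-D3(BJ)/def2-SVP in the gas phase and a barrier of 19.1 kcal/mol in free energy (low modes after Grimme, 1 M) above the reactant at its lowest located minimum at ωB97M-V/def2-TZVP//B3LYP-D3(BJ)/def2-SVP in the gas phase.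

The count can also begin at the minimum at the reactant end of the path, with a barrier of 18.8 kcal/mol in electronic energy above the minimum at the reactant end of the path at ωB97M-V/def2-TZVP//B3LYP-D3(BJ)/def2-SVP in the gas phase.

The closure has a reaction energy in electronic energy between the minima at the two ends of the path at ωB97M-V/def2-TZVP//B3LYP-D3(BJ)/def2-SVP in the gas phase that comes to -11.9 kcal/mol. The step shows a reaction energy in electronic energy between the minima at the two ends of the path at B3LYP-D3(BJ)/def2-SVP in the gas phase that comes to -6.1 kcal/mol. The two sides show a reaction energy in electronic energy between the separate, relaxed molecules of the two sides at ωB97M-V/def2-TZVP//B3LYP-D3(BJ)/def2-SVP in the gas phase that comes to -11.9 kcal/mol. The blind forecast of -6.0 kcal/mol for the reaction energy in electronic energy between the separate, relaxed molecules of the two sides at ωB97M-V/def2-TZVP//B3LYP-D3(BJ)/def2-SVP in the gas phase came out 5.9 kcal/mol too high.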